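Do the two new ring bonds in this step close in one go, or does one of them run on ahead of the other? The step as drawn is `FC(F)[C:4]#[N+:5][CH2-:6].CCC[C:3]#[N:1]>>CCC[C:3]1=[N:1][CH2:6][N:5]=[C:4]1C(F)F`. The step drawn here, read from left to right, is a 1,3-dipolar cycloaddition of a nitrile ylide to a cyano group. Partner A is `[CH2-:6][N+:5]#[C:4]C(F)F`, which bears C4, N5 and C6, and partner B is `CCC[C:3]#[N:1]`, which bears N1 and C3.

Start with the drawing. In partner A, C4 carries the difluoromethyl group and a triple bond to N5, N5 carries the formal positive charge, and C6 is a methylene end with the formal negative charge. In partner B, C3 carries the propyl chain and a triple bond to N1. Two bonds have to form: C4-C3 and C6-N1. The product is a five-membered ring. The two substituents end up on neighbouring ring atoms, C4 and C3, and C6 stays a methylene between N5 and N1. C3-N1 and C4-N5 are each triple on the left and double on the right. That leaves two things to ask. How far has each new bond come when the system reaches the top of the path, and which partner gives electrons to the other?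

The optimised structure has lengths of 2.25 Å for C4-C3 and 2.32 Å for C6-N1 at the transition state, and it carries a single imaginary frequency of 330i cm-1. By bond order is meant the Wiberg bond order in the IAO basis, by charge the IAO charge, at B3LYP-D3(BJ)/def2-SVP. Those two distances go with a bond order of 0.27 for C4-C3 at the transition state and a bond order of 0.23 for C6-N1, while the cyano group of partner B shows a bond order of 2.60 for C3-N1. On the scale from reactant to product, C4-C3 has covered 26% of the way to its product bond order, and C6-N1 has covered 22% of the way to its product bond order. Along the path C4-C3 and C6-N1 change together, and along the path the bonds change in one stage. This is an early transition state.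

Now the electrons. Comparing the two possible pairings of filled and empty orbitals, the gap from the HOMO of partner A to the LUMO of partner B at B3LYP-D3(BJ)/def2-SVP, 6.8 eV, is smaller than the gap from the HOMO of partner B to the LUMO of partner A at B3LYP-D3(BJ)/def2-SVP, 7.8 eV. Counting the charge on each partner, partner A has given up 0.11 e of charge at the transition state, and partner B has taken up 0.11 e of charge at the transition state.

What remains is the energy. Unless the sentence names something else, read every energy as electronic energy with zero-point energy at ωB97M-V/def2-TZVP on geometries from B3LYP-D3(BJ)/def2-SVP in the gas phase and every barrier as measured from the complex of the two partners. The climb to the top comes out as a barrier that comes to 15.9 kcal/mol in electronic energy with zero-point energy above the complex of the two partners at ωB97M-V/def2-TZVP//B3LYP-D3(BJ)/def2-SVP in the gas phase. The step ends with a reaction energy that comes to -53.5 kcal/mol in electronic energy with zero-point energy between the minima at the two ends of the path at ωB97M-V/def2-TZVP//B3LYP-D3(BJ)/def2-SVP in the gas phase.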